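A fused benzimidazole ring on the nitrogen side and a further carbonyl on the carbon side flank the moving bond in `c1cc(ccc1Cl)OC1CCN([C:6]([C:5](=[O:7])[NH:3][c:1]2cc3c(cc2)[nH]c(O)n3)=[O:4])CC1`, molecule A: N3 carries H3 and reaches that ring through C1, while C5 carries O7 and joins C6, which carries O4 and a piperidine nitrogen. In `[NH:11]([c:10]1c(OC)cccc1)[C:12](=[O:13])[C@H:8]1c2c(cccc2)CCN1`, molecule B, N11 carries H11 and reaches a benzene ring through C10, while C12 carries O13 and joins C8, a ring carbon of a tetrahydroisoquinoline. Both drawings share the same core: an amide nitrogen holding a hydrogen and an aromatic carbon, facing a carbonyl carbon. In each the step is a rotation around the bond from carbon to nitrogen in an N-aryl amide. The surroundings differ: C8 is a saturated stereocentre bonded to a ring nitrogen and a benzene ring, and a methoxy group sits on the ring carbon beside C10, whereas both ring carbons beside C1 carry hydrogen. Both geometries and energies were produced by a neural network potential, OrbMol v2. Before the turn C1 of molecule A stands on the side of O7, and after the turn H3 does. C5-N3 of molecule A reads 1.44 Å in the transition state, against 1.34 Å before the turn and 1.36 Å after the turn. Here O4 belongs to the carbonyl at C6, the neighbour of C5. Before the turn the distance H3···O4 of molecule A is 2.0 Å, at the saddle point 3.8 Å, after the turn 4.1 Å. A turn about N3-C1 of molecule A comes with the motion, and the group joined through C5-C6 of molecule A turns as well. OrbMol v2 aims to copy ωB97M-V in def2-TZVPD. Before the turn C10 of molecule B stands on the side of O13, and after the turn H11 does. At the saddle point C12-N11 of molecule B comes to 1.44 Å; it is 1.36 Å before the turn and 1.36 Å after the turn. C10-N11 of molecule B turns as well on the way, and a turn about C12-C8 of molecule B comes with the motion. Numbers mean gas-phase electronic energy, measured from the starting form. The two turns require a climb of 22.5 kcal/mol to the saddle point for molecule A and a barrier of 16.8 kcal/mol for molecule B. One starting conformer of each molecule was followed. The step of molecule A ends 4.3 kcal/mol above its start, and the second minimum of molecule B sits 3.1 kcal/mol above the first. Each molecule has one computed transition state here, and others may exist. On the acyl side, C6 of molecule A holds a carbonyl oxygen and C8 of molecule B holds a ring amine. Molecule A has the higher barrier, 5.7 kcal/mol above that of molecule B. The aryl rings also carry different groups, a fused imidazole ring in one and a methoxy group in the other. These are different molecules, so a gap in barrier need not come from the axis alone.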